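As drawn, `CC(=O)N[c:4]1o[cH:7][cH:1][cH:6]1` is a five-membered ring of four carbons and one oxygen, and its C4 carries an acetamido group through nitrogen, while C7, on the other side of the ring oxygen, carries only hydrogen. In `N#C/[CH:8]=[CH:5]\C#N` each carbon of the double bond, C8 and C5, bears a cyano group. In the product `CC(=O)N[C@@:4]12O[C@@H:7]([CH:1]=[CH:6]1)[C@@H:5](C#N)[C@H:8]2C#N` the bonds C4-C8 and C7-C5 are new bonds, and the ring oxygen bridges C4 and C7. C6-C1 rises to a double bond, while C8-C5, C4-C6 and C7-C1 drop to single bonds. The reacting atoms form a ring of six atoms at the endo transition state.

The forecaster reasoned that the nitrogen lone pair would feed into the ring and push up its filled frontier orbital. It reasoned that the two cyano groups would pull down the empty frontier orbital of the alkene. With this pairing the barrier should lie below that of an unsubstituted ring with a plain alkene. For the reaction energy, the forecaster expected a net gain from trading two pi bonds for two sigma bonds, and it expected this gain to be reduced by the loss of the ring's cyclic stabilisation.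

A convention is needed at this point: barriers are counted from the separated molecules; unless something else is named they are given in electronic energy, in the gas phase, at ωB97M-V/def2-TZVP//B3LYP-D3(BJ)/def2-SVP. For the saddle point the calculation yields a barrier of 13.1 kcal/mol in electronic energy above the separated molecules at ωB97M-V/def2-TZVP//B3LYP-D3(BJ)/def2-SVP in the gas phase. On the height of the step, the blind forecast of 14.0 kcal/mol for the barrier in electronic energy above the separated molecules at ωB97M-V/def2-TZVP//B3LYP-D3(BJ)/def2-SVP in the gas phase lies 0.9 kcal/mol over the calculated value and counts as a hit. The blind forecast of -17.0 kcal/mol for the reaction energy in electronic energy between the separate, relaxed molecules of the two sides at ωB97M-V/def2-TZVP//B3LYP-D3(BJ)/def2-SVP in the gas phase lies 0.2 kcal/mol over the calculated value and counts as a hit.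

The same saddle point carries other numbers once the kind of energy changes. With vibrations at their ground level, going from electronic energy to electronic energy with zero-point energy at B3LYP-D3(BJ)/def2-SVP in the gas phase moves the barrier, counted from the separated molecules, by 1.0 kcal/mol, which counts as about the same. The enthalpy of activation is the difference in enthalpy between the transition state and the reactants, thermal terms included. In that step, going from electronic energy to enthalpy at B3LYP-D3(BJ)/def2-SVP in the gas phase moves the barrier, counted from the separated molecules, by 0.4 kcal/mol, which counts as about the same. The free-energy figure is a barrier of 27.6 kcal/mol in free energy (harmonic, 1 atm) above the separated molecules at ωB97M-V/def2-TZVP//B3LYP-D3(BJ)/def2-SVP in the gas phase. Damping the low modes leads to a barrier of 28.0 kcal/mol in free energy (low modes after Grimme, 1 atm) above the separated molecules at ωB97M-V/def2-TZVP//B3LYP-D3(BJ)/def2-SVP in the gas phase, and the change of standard state to a barrier of 26.1 kcal/mol in free energy (low modes after Grimme, 1 M) above the separated molecules at ωB97M-V/def2-TZVP//B3LYP-D3(BJ)/def2-SVP in the gas phase.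

Turning to the method, on the geometries optimised at B3LYP-D3(BJ)/def2-SVP, the saddle point's and those of the minima on both sides, the barrier in electronic energy above the separated molecules in the gas phase comes to 11.6 kcal/mol at B3LYP-D3(BJ)/def2-SVP, 10.7 kcal/mol at M06-2X/6-31G(d), 14.4 kcal/mol at M06-2X/def2-TZVP, 7.1 kcal/mol at PBE0-D3(BJ)/def2-SVP and 13.1 kcal/mol at ωB97M-V/def2-TZVP. Against the level of the geometry, going from B3LYP-D3(BJ)/def2-SVP to PBE0-D3(BJ)/def2-SVP//B3LYP-D3(BJ)/def2-SVP, in electronic energy in the gas phase, lowers the barrier, counted from the separated molecules, by 4.5 kcal/mol. In a second comparison, going from B3LYP-D3(BJ)/def2-SVP to M06-2X/def2-TZVP//B3LYP-D3(BJ)/def2-SVP, in electronic energy in the gas phase, raises the barrier, counted from the separated molecules, by 2.8 kcal/mol. Among the continuum media, going from the gas phase to the SMD (solvation model based on density) continuum model of acetonitrile at B3LYP-D3(BJ)/def2-SVP, in electronic energy, lowers the barrier, counted from the separated molecules, by 1.1 kcal/mol. For the other solvent, going from the gas phase to the SMD (solvation model based on density) continuum model of toluene at B3LYP-D3(BJ)/def2-SVP, in electronic energy, moves the barrier, counted from the separated molecules, by 0.0 kcal/mol, which counts as about the same.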